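Take the bonds to be made and broken in `C/[CH:5]=[N:1]/O.N[CH2:3][NH2:4]>>[H]/[N:4]=[CH:3]/N.C[CH2:5][NH:1]O`: you make H3-C5 and H4-N1, and you break C3-H3 and N4-H4. This step is classed by the bonds that change in it: a carbon-hydrogen bond forms, a hydrogen-nitrogen bond forms, a carbon-hydrogen bond breaks, a hydrogen-nitrogen bond breaks, a carbon-nitrogen single bond becomes a double bond and a carbon-nitrogen double bond becomes a single bond; the other members are steps that start from two molecules, taken from a public data set and computed anew, that share this pattern. Of a structure only the changing bonds, and which of them have an atom in common, decide on membership; 9 non-hydrogen atoms is the largest member's size. What are the two molecules? On the left of the arrow you have the oxime of acetaldehyde and methanediamine. In the oxime, C5 carries a methyl group and one hydrogen and is doubly bonded to N1, and N1 carries a hydroxyl group. In the diamine, C3 is a methylene carbon with H3 as one of its two hydrogens; it bears an amino group and N4, and H4 is one of the two hydrogens on N4. Where do the two hydrogens go? H3 passes from C3 to C5, and H4 passes from N4 to N1. At the saddle point the reacting atoms form a ring of six atoms: C3, H3, C5, N1, H4 and N4. What is new in the products? C3-N4 rises to a double bond, which gives formamidine, where C3 bears one hydrogen and the amino group and N4 bears one hydrogen. C5-N1 drops to a single bond, which gives the hydroxylamine with an ethyl group on N1, where C5 bears two hydrogens and N1 bears the former H4 beside its hydroxyl group. Geometries from B3LYP-D3(BJ)/def2-SVP; on them electronic energies in the gas phase, barriers from the separated molecules. From B3LYP-D3(BJ)/def2-SVP to ωB97M-V/def2-TZVP this step's barrier goes from 30.2 kcal/mol to 41.4 kcal/mol: by +11.2 kcal/mol. For that change the class's median is +10.6 kcal/mol over 33 steps computed alike; eight of ten lie between +10.0 kcal/mol and +12.0 kcal/mol; this step lies inside that span. For a next step computed alike expect the barrier at ωB97M-V/def2-TZVP within 1.4 kcal/mol of its barrier at B3LYP-D3(BJ)/def2-SVP plus the class's median: of the steps counted, eight of ten or more bear that out. If nothing is added, this step's barrier at B3LYP-D3(BJ)/def2-SVP is 11.2 kcal/mol off the one at ωB97M-V/def2-TZVP; with the median added the sum reads 40.8 kcal/mol and misses by 0.6 kcal/mol: within the allowance. This step is itself among the 33 steps counted.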